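Which groups sit at the reacting atoms? Two aryl groups stand on the reacting chain in the reaction as drawn, `Fc1ccccc1[C:1](=[CH2:2])[N-:4][N+:8]#[C:6]c1ccccc1>>Fc1ccccc1[C:1]1=[N:4][N:8]=[C:6](c2ccccc2)[CH2:2]1`. C1 carries a fluorophenyl group, its fluorine on the ring carbon next to the point of attachment, and C6 carries an unsubstituted phenyl group. C2 is a methylene end with two hydrogens.

As drawn, from left to right, this step is a 1,5-electrocyclisation of an N-vinyl nitrile imine.

What is the molecule on the left? It is an open chain running from C2 through C1, N4 and N8 to C6. C2 is doubly bonded to C1, C1 is singly bonded to N4, and N8 is triply bonded to C6. N4 bears a formal negative charge, N8 bears a formal positive charge, and the two charged nitrogens are neighbours.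

What is the molecule on the right? It is a neutral five-membered ring made of C1, N4, N8, C6 and C2, with three carbons and two adjacent nitrogens. C2 is the saturated member of the ring, and it stands between the two aryl-bearing carbons.

Which bonds are new, and which are gone? One bond is new: C6-C2 forms and closes the ring, joining the phenyl-bearing carbon to the methylene end. No bond breaks as drawn. Among the bonds present on both sides, N4-C1 rises to a double bond, and C1-C2 drops to a single bond. C6-N8, triple on the left, is double on the right.

Electronic energies in the gas phase are used throughout; by reaction energy is meant the difference between the reactant and the product, each at its lowest located minimum; one set of geometries, optimised at B3LYP-D3(BJ)/def2-SVP, serves both levels. This step's reaction energy reads -43.9 kcal/mol at B3LYP-D3(BJ)/def2-SVP and -54.5 kcal/mol at ωB97M-V/def2-TZVP: the reaction energy shifts by -10.6 kcal/mol. Among the 133 steps counted for this class, the same change of level shifts the reaction energy by -11.2 kcal/mol in the median, by -12.4 kcal/mol to -10.3 kcal/mol in eight of ten; this step, one of those counted, lies inside that span. For a further step of this class, take 11.2 kcal/mol off its reaction energy at B3LYP-D3(BJ)/def2-SVP to estimate the one at ωB97M-V/def2-TZVP, give or take 1.2 kcal/mol, that span's farthest reach from its median; it is the shift's spread that the margin measures: how near either level comes to the true value is another matter. Applied to this step, the rule turns -43.9 kcal/mol into -55.1 kcal/mol (less 11.2 kcal/mol); at ωB97M-V/def2-TZVP the calculation gives -54.5 kcal/mol, a gap of 0.6 kcal/mol, inside the margin.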